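Which bonds change when this peracid meets this sulfoxide, and how high is the barrier of the step?

Let us begin with the groups that sit on the reacting atoms in `C[S@:9](=O)c1ccoc1.Clc1ccc([C:8](=[O:3])[O:1][OH:7])cc1>>C[S@:9](=O)(c1ccoc1)=[O:7].Clc1ccc([C:8]([OH:3])=[O:1])cc1`. On the left, S9 carries a methyl group, a doubly bonded oxygen and a five-membered furan ring, attached at a ring carbon that is not next to the ring oxygen. The peracid is built on a benzene ring with a chlorine atom para to the ring carbon that bears C8. C8 carries the doubly bonded O3 and the singly bonded O1; O1 is joined to O7, and O7 carries H7.

As drawn, from left to right, this step is an oxidation of a sulfoxide to a sulfone by a peracid. The barrier is computed for the neutral sulfoxide and the neutral peracid in the gas phase, so it gives no rate, and this step alone does not show how a sulfoxide compares with its sulfide.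

Now take the bonds one at a time. O7 is the oxygen that changes partners: S9-O7 forms and O7-O1 breaks. H7 changes partners as well: O7-H7 breaks and H7-O3 forms, placing the hydrogen on the oxygen that was the carbonyl oxygen of the peracid. At C8, C8-O3 drops to a single bond and O1-C8 rises to a double bond. In the new sulfone, S9 bears two doubly bonded oxygens, O7 among them. In the new carboxylic acid, C8 bears the doubly bonded O1 and the hydroxyl oxygen O3.

Both barriers are electronic energies in the gas phase, counted from the separated molecules, on geometries from B3LYP-D3(BJ)/def2-SVP. The barrier of this step: 3.7 kcal/mol at B3LYP-D3(BJ)/def2-SVP; 5.2 kcal/mol at B3LYP-D3(BJ)/def2-TZVP; the move, +1.5 kcal/mol. The 44 steps of its class computed alike show +1.0 kcal/mol in the median for that change, eight of ten between +0.3 kcal/mol and +1.9 kcal/mol: this step lies inside that span. For a next step computed alike expect the barrier at B3LYP-D3(BJ)/def2-TZVP within 0.9 kcal/mol of its barrier at B3LYP-D3(BJ)/def2-SVP plus the class's median: of the steps counted, eight of ten or more bear that out. This step's own barriers, 3.7 kcal/mol at B3LYP-D3(BJ)/def2-SVP and 5.2 kcal/mol at B3LYP-D3(BJ)/def2-TZVP, differ by 1.5 kcal/mol; adding the median gives 4.7 kcal/mol and leaves 0.5 kcal/mol: within the allowance. This step belongs to the 44 steps counted.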